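`COC(=O)[C:9]#[N+:5][N-:8]C.N#C[C:3]#[CH:4]`

The ring of atoms in which the bonds change has five members, C9, N5, N8, C4 and C3, in `COC(=O)[C:9]#[N+:5][N-:8]C.N#C[C:3]#[CH:4]>>COC(=O)[c:9]1[n:5][n:8](C)[cH:4][c:3]1C#N`. The step drawn here, read from left to right, is a 1,3-dipolar cycloaddition of a nitrile imine to an alkyne. The nitrile imine, `C[N-:8][N+:5]#[C:9]C(=O)OC`, is drawn as an open chain of C9, N5 and N8. C9 carries the methyl ester group and is joined to N5 by a triple bond. N5 bears a formal positive charge, while N8 bears a formal negative charge and a methyl group. The alkyne, `[CH:4]#[C:3]C#N`, has its triple bond between C3 and C4, with the cyano group on C3 and a hydrogen on C4. The product, `COC(=O)[c:9]1[n:5][n:8](C)[cH:4][c:3]1C#N`, is a single neutral molecule, a pyrazole carrying the ester group, the cyano group and the methyl group. Two bonds are new on the product side: C9-C3 forms between the ester-bearing carbon and the cyano-bearing carbon, and N8-C4 forms between the methyl-bearing nitrogen and the hydrogen-bearing carbon. No bond breaks as drawn. Written with localised bonds, the product has a double bond at C9-N5 and a double bond at C3-C4, each of them triple on the reactant side. The formal charges on N5 and N8 are gone from the product.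

A single level serves throughout, B3LYP-D3(BJ)/def2-SVP in the gas phase, for geometries and harmonic frequencies too; both reaction energies are taken between the separate, relaxed molecules of the two sides, the reactant side's energy being taken off the product side's; throughout this class two molecules become one; each species counts as an ideal gas at 1 atm, 298.15 K. The electronic reaction energy of this step, -114.3 kcal/mol, becomes -96.3 kcal/mol in free energy: the correction amounts to +18.0 kcal/mol. Two molecules end as one, so free motion has turned into vibration: the entropy term alone comes to +14.0 kcal/mol; beside the entropy term stands +4.0 kcal/mol of zero-point energy and thermal enthalpy. Leaving the class aside and counting all 22,021 computed steps in which two molecules become one, none larger than 28 non-hydrogen atoms, the corrections have their median at +18.1 kcal/mol; +16.1 kcal/mol to +19.7 kcal/mol holds four in five; for a similar step of a class not counted here: add 18.1 kcal/mol to its electronic reaction energy; margin 2.0 kcal/mol. That count is mostly of cycloadditions, though, and a whole class of any kind can lie outside its margin, often at about 15 kcal/mol. In this one class 384 steps are counted: median correction +20.0 kcal/mol, four fifths of them between +18.5 kcal/mol and +21.5 kcal/mol; this step lies under that range. On a further step of the class the estimate of the reaction energy in free energy is its electronic reaction energy plus 20.0 kcal/mol, give or take 1.5 kcal/mol, that range's farthest reach from its median; the margins told here describe the correction's spread, not the reaction energy's accuracy. This step by the coarser rule: -96.2 kcal/mol, against -96.3 kcal/mol from the calculation, a gap of 0.1 kcal/mol, inside that rule's margin of 2.0 kcal/mol. The class's rule, worked likewise: -114.3 kcal/mol plus 20.0 kcal/mol gives -94.3 kcal/mol, 2.0 kcal/mol from the computed -96.3 kcal/mol, outside the class's margin of 1.5 kcal/mol; on this step the rule by the count of molecules is the closer of the two.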